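A: The forecaster could see the structures and the bonds that change, and no number of the calculation. Here is the step as drawn: `COC(=O)[C@@H](C)[c:8]1[n:6][s:3][c:5](=O)[o:4]1>>COC(=O)[C@@H](C)[C:8]#[N+:6][S-:3].O=[C:5]=[O:4]`

B: What does the ring hold?

A: The ring has five members. Going round it, C8 is bonded to N6, N6 to S3, S3 to C5, C5 to O4, and O4 back to C8. C5 also carries a carbonyl oxygen, and the side chain with the ester group stands on C8.

A: As drawn, from left to right, this step is a loss of carbon dioxide from a 1,3,4-oxathiazol-2-one to a nitrile sulfide.

B: Which bonds go?

A: C8-O4 and S3-C5 break, so two ring bonds go. On the right, C8-N6 is drawn as a triple bond with S3 at its end, and C5 and O4 have left as carbon dioxide.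

B: What height did the forecaster reason toward?

A: The forecaster reasoned that opening the ring would cost a great deal of electronic energy. It expected the new triple bond to repay that cost only in part. The barrier should then lie in the range where such rings would need prolonged heating.

B: And the two breaking bonds?

A: The forecaster reasoned that S3-C5 was the longer and weaker bond of the reactant and that it would be stretched furthest. It thought that C8-O4 would lag, since C8 would gain triple-bond character only once the ring opened. That bond was expected to end up well past its starting length and still some way from broken.

B: Where on the path did that put the saddle point?

A: The forecaster pictured both bonds as stretched and still incompletely broken. It concluded that the transition state should be central.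

B: Now the calculation. How high is the climb?

A: What follows is free energy (harmonic, 1 M) at ωB97M-V/def2-TZVP on geometries from B3LYP-D3(BJ)/def2-SVP in the gas phase wherever nothing else is named, with each barrier counted from the reactant at its lowest located minimum. For this ring the calculation gives a barrier in free energy (harmonic, 1 M) above the reactant at its lowest located minimum at ωB97M-V/def2-TZVP//B3LYP-D3(BJ)/def2-SVP in the gas phase that comes to 38.0 kcal/mol. The blind forecast of 36.0 kcal/mol for the barrier in free energy (harmonic, 1 M) above the reactant at its lowest located minimum at ωB97M-V/def2-TZVP//B3LYP-D3(BJ)/def2-SVP in the gas phase lies 2.0 kcal/mol under the calculated value and counts as a hit. The step as a whole comes with an 11.1 kcal/mol reaction energy in free energy (harmonic, 1 M) between the separate, relaxed molecules of the two sides at ωB97M-V/def2-TZVP//B3LYP-D3(BJ)/def2-SVP in the gas phase.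

B: What happens to the carbon-oxygen bond?

A: The optimised structures have a C8-O4 distance of 1.36 Å at the reactant end of the path and a C8-O4 distance of 2.04 Å at the transition state. The forecast of 1.90 Å for C8-O4 is 0.14 Å shorter than the calculated value and counts as a hit.

B: And the sulfur-carbon bond?

A: S3-C5 runs from an S3-C5 distance of 1.79 Å at the reactant end of the path to an S3-C5 distance of 2.20 Å at the transition state. The forecast of 2.30 Å for S3-C5 is 0.10 Å longer than the calculated value and counts as a hit.

B: How far have the bonds come in electronic terms?

A: The charges are IAO charges and the bond orders are of Wiberg's kind, in the IAO basis, at B3LYP-D3(BJ)/def2-SVP. The two breaking bonds show a bond order of 0.26 for C8-O4 at the transition state and a bond order of 0.52 for S3-C5. The remaining two bonds on the list stand at a bond order of 2.29 for C8-N6 and a bond order of 1.54 for C5-O4. C8-O4 has made 75% of its change in bond order, and S3-C5 has made 50% of its change in bond order. On average the two breaking bonds stand at 63% of their change in bond order.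

B: Which of the two has moved on further, and what does the motion look like?

A: At the transition state, C8-O4 is further along than S3-C5, because the bond order of C8-O4 at the transition state, 0.26, is smaller than that of S3-C5, 0.52. Along the path the bonds change in one stage, and along the path S3-C5 lags behind C8-O4. The forecaster's guess that S3-C5 would be stretched furthest while C8-O4 lagged does not hold. The calculation locates a structure with a single imaginary frequency of 415i cm-1. Of the stretching of the two breaking bonds in the imaginary mode, C8-O4 makes up 62%.

B: What do the atoms at the ring's sulfur and oxygen ends carry?

A: Sulfur shows a charge of 0.34 e on S3 at the reactant end of the path beside a charge of 0.09 e on S3 at the transition state. The ring oxygen shows a charge of -0.30 e on O4 at the reactant end of the path beside a charge of -0.44 e on O4 at the transition state.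

B: Where on the path does all this place the saddle point?

A: The blind forecast that the transition state would be central does not hold: this is a late transition state.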